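`COC(=O)[c:6]1[n:3][cH:8][cH:10][n:9][n:11]1.CC[C:2](C)=[CH2:1]`

Notes to self, drawing first. The methyl ester group sits on C6 of `COC(=O)[c:6]1[n:3][cH:8][cH:10][n:9][n:11]1`, and C10 of the same ring carries one hydrogen; in `CC[C:2](C)=[CH2:1]` the end carbon C1 is a methylene, and C2 carries a methyl and an ethyl group. The step as drawn: `COC(=O)[c:6]1[n:3][cH:8][cH:10][n:9][n:11]1.CC[C:2](C)=[CH2:1]>>CC[C@:2]1(C)[C@H:10]2[CH:8]=[N:3][C@:6](C(=O)OC)([N:11]=[N:9]2)[CH2:1]1`. The step drawn here, read from left to right, is a Diels-Alder reaction of an azine with an alkene.

The azine is a six-membered ring of three nitrogens and three carbons. Going round from C6, the atoms run N3, C8, C10, N9, N11, and back to C6, which puts C6 and C10 opposite each other. C6 has a nitrogen on both sides; C10 has N9 on one side and C8 on the other. The alkene is an open chain with its one carbon-carbon double bond, C1-C2, at the end of the chain. The product `CC[C@@]1(C)C[C@]2(C(=O)OC)N=C[C@H]1N=N2` is one molecule holding every atom of both reactants, a bicyclic cage in which each ring is six-membered.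

Two new bonds are drawn: C6-C1 joins the ester-bearing carbon to the methylene end, and C10-C2 joins the ring carbon with its hydrogen to the carbon with the methyl and ethyl groups. Nothing breaks outright. C1-C2 drops to a single bond. In the product, C6-N3, C6-N11, N9-C10 and C8-C10 are single bonds, and N3-C8 and N11-N9 are double bonds. C6 and C10 are the bridgeheads of the cage, linked by three two-atom bridges: C1-C2, N3-C8 and N11-N9. The drawing gives a set configuration at C2, C6 and C10.

A reaction energy is the difference between the separate, relaxed molecules of the two sides; the comparison is of electronic energies in the gas phase; one set of geometries, optimised at B3LYP-D3(BJ)/def2-SVP, serves both levels. The reaction energy of this step is -17.6 kcal/mol at M06-2X/def2-TZVP, -21.3 kcal/mol at ωB97M-V/def2-TZVP: a shift of -3.7 kcal/mol. Within the class, over 586 counted steps, the median shift is -3.1 kcal/mol and eight of ten fall between -3.7 kcal/mol and -2.6 kcal/mol; this step, one of those counted, lies at the lower end of that span. On a further step of the class, its reaction energy at M06-2X/def2-TZVP less 3.1 kcal/mol stands for the one at ωB97M-V/def2-TZVP, with a margin of 0.6 kcal/mol, that span's farthest reach from its median; the margin tells how well the one level can stand in for the other in this class, not how accurate either is. On this step: -17.6 kcal/mol less 3.1 kcal/mol gives -20.7 kcal/mol; the calculation at ωB97M-V/def2-TZVP has -21.3 kcal/mol, 0.6 kcal/mol away, inside the margin.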